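How high is the barrier for this gold complex? I turn to the drawing.

`[Au+:3]<-1(<-[C:2](c2cc(ccc2[NH2:5])C2C[C@@H](c3ccc([N+]([O-])=O)cc3)NN=2)#[C:4]1C)<-[P:1](c1ccccc1)(C)C>>[Au:3](<-[P:1](C)(C)c1ccccc1)[C:2]1=[C:4](C)[NH2+:5]c2c1cc(C1C[C@@H](c3ccc([N+]([O-])=O)cc3)NN=1)cc2`

What happens here is the closure of a five-membered ring by a neighbouring heteroatom on a gold-bound alkyne. I start with the metal. In the starting complex Au3 holds dimethylphenylphosphine. The alkyne C2-C4 also sits side-on at Au3. C4 carries a methyl group, and C2 carries an aryl ring. The amino nitrogen N5 sits on that aryl ring, on the carbon next to the one bearing C2. The same aryl ring bears a pyrazoline ring, and the pyrazoline carries a nitrophenyl group. The geometries and energies were obtained with a neural network potential, OrbMol v2. Now I mark the atoms in play. In the drawing C4-N5 forms while Au3-C4 breaks. The complex is a singly charged cation, treated without a counterion.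

The forecaster saw the drawing, the kind of step, the method and a note on the starting form, and no number. It took the phosphine for a fairly strong donor that kept the linear cation only moderately electrophilic, which pointed to a somewhat higher barrier than a weaker donor gives, with no crowding at the closure. It judged the attack awkward: N5 had to reach C4, the far alkyne carbon, along an endo path that bent the alkyne inside the ring, and the tight tether limited the approach angle. It reasoned that the methyl on C4 added a little hindrance yet helped C4 carry positive charge, and it expected the gold to slip onto C2 and become a sigma-bound vinyl gold. Bending and slippage, it reasoned, made up most of the barrier, and the distant pyrazoline and nitrophenyl groups mattered little. It counted the new carbon-nitrogen bond and the strong gold-carbon bond in the product's favour, but it judged that the charge stayed on an ammonium nitrogen with no base to take a proton, which kept the gain moderate. It placed the saddle point somewhat early to central.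

Now I open the calculation. OrbMol v2 approximates ωB97M-V/def2-TZVPD; a small network trained at this level on like steps corrected the electronic energies. The electronic energies hold no zero-point energy. The scale is gas-phase electronic energy, from the first minimum. I find a barrier that comes to 15.0 kcal/mol. A single initial conformer stands behind the barrier. On the barrier the forecaster said 14.0 kcal/mol, which is 1.0 kcal/mol too low.

Next I take the end of the step. The second minimum sits 5.4 kcal/mol below the first. The guess of -8.0 kcal/mol for end minus start lay 2.6 kcal/mol too low. I also note a barrier of 20.4 kcal/mol for the way back.

Now the geometry. I begin with the forming bond. C4-N5 passes from 2.33 Å in the transition structure to 1.52 Å after the step. The forecast of 2.05 Å for C4-N5 in the transition state lay 0.28 Å too short. Then I follow the breaking bond. Au3-C4 passes from 2.30 Å through 2.80 Å in the transition state to 3.09 Å. The guess for Au3-C4 at the saddle point, 2.75 Å, turned out 0.05 Å too short.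

I check the gold and the alkyne carbons. Au3-C2 is 2.31 Å before the step, 2.11 Å at the saddle and 2.07 Å after the step. C2-C4 moves from 1.22 Å through 1.26 Å in the transition structure to 1.33 Å. Angles come at the end. The angle Au3-C2-C4 moves from 74° before the step to 110° in the transition state and to 129° after the step. At the transition state the angle P1-Au3-C2 is 172°, after the step 177°.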